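`[CH:5]#[N+:4][CH2-:1].COC(=O)C[C:3]#[CH:2]>>COC(=O)C[C:3]1=[CH:2][CH2:1][N:4]=[CH:5]1`

`c1ccc([C:5]#[N+:4][CH2-:1])cc1.COC(=O)C[C:3]#[CH:2]>>COC(=O)C[C:3]1=[CH:2][CH2:1][N:4]=[C:5]1c1ccccc1`

One class holds both reactions shown: taken from left to right as drawn, either one is a 1,3-dipolar cycloaddition of a nitrile ylide to an alkyne.

The single change between the two structures is the group on C5: the hydrogen member has a hydrogen atom there, the phenyl member a phenyl ring. Two molecules stand on the left-hand side of each reaction. One is the nitrile ylide, the chain C5, N4, C1, in which C5 is triple-bonded to N4, N4 carries a formal positive charge, and the methylene end C1 carries a formal negative charge. The other is the alkyne, the same molecule in both members: a methyl ester group is joined through a methylene link to C3, and C3 is triple-bonded to C2, which bears a hydrogen atom. One molecule stands on the right-hand side of each reaction, a neutral five-membered ring containing one nitrogen atom. Two bonds form, C5-C3 and C1-C2, and these close the ring. No bond breaks as drawn: C3-C2 is a triple bond on the left-hand side and a double bond on the right-hand side, and the carbon-nitrogen triple bond of the ylide stands as a carbon-nitrogen double bond in the ring. The formal charges on N4 and C1 are gone. The changed group sits directly on C5, an atom whose bonds change, on both sides: at the end of the ylide chain on the left, and on the ring carbon between N4 and C3 on the right.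

Reaction energies are ranked with their signs, the more negative being the lower, and not ranked at 1.0 kcal/mol or less apart; both reaction energies are defined alike: the difference between the separate, relaxed molecules of the two sides, with the left-hand side subtracted; reactants and products keep the structures optimised at B3LYP-D3(BJ)/def2-SVP, where their harmonic frequencies are computed as well; the reaction energies compared come from the single level B3LYP-D3(BJ)/def2-SVP, for the gas phase; in the free energies the temperature is 298.15 K and each molecule is an ideal gas at 1 atm; a product that is one molecule has less free motion than the two reactants had, and only the free energy counts that loss of entropy.

In electronic energy the hydrogen member shows a reaction energy of -94.0 kcal/mol, the phenyl member one of -94.2 kcal/mol, 0.2 kcal/mol from each other: no lower member is named.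

In free energy, -74.9 kcal/mol is computed as the reaction energy of the hydrogen member, -73.4 kcal/mol as that of the phenyl member: a difference of 1.5 kcal/mol, and the hydrogen member lies lower.

On paper, the phenyl member's reaction forwards and the hydrogen member's backwards add up to an exchange, whose energy is the phenyl member's reaction energy less the hydrogen member's.

The hydrogen member's reaction energy shifts by +19.1 kcal/mol between electronic energy and free energy; the phenyl member's shifts by +20.8 kcal/mol; the difference was -0.2 kcal/mol and becomes +1.5 kcal/mol: a change of 1.7 kcal/mol.

For this class the count runs over 330 pairs, which draw on 305 reactions: by size, reaction energies shift by 19.2 kcal/mol in the median and differences change by 0.4 kcal/mol; eight in ten differences change by no more than 0.8 kcal/mol; 193 pairs can be ranked in electronic energy, and in free energy the ranking is unchanged in 169, reversed in none and lost, as too close, in 24; this pair is one of the pairs counted for the class.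

Looking ahead to the next pair of this class, take the difference in free energy to be its value in electronic energy: within 0.8 kcal/mol of that value eight times out of ten; the ranking is kept in 169 of 193 ranked pairs; one reaction energy alone shifts by 19.2 kcal/mol in the median, at least double the 0.4 kcal/mol of a difference; the counts compare one setting with the other and give no verdict on the harmonic treatment.

For this pair the rule is off by 1.7 kcal/mol, a miss outside the 0.8 kcal/mol that covers eight pairs in ten; the call is too close in electronic energy; in free energy the lower reaction energy belongs to the hydrogen member.

How often such an estimate holds was counted on some computed cases of the class; for further cases it may hold less often.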